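`C[C@H:5]1[CH:8]=[C:9](C(=O)C(F)(F)F)[CH2:3][C:1](=O)[O:2]1`

A methyl group on C5 and a trifluoromethyl ketone on C9: those are the substituents at the reacting atoms of `C[C@H:5]1[CH:8]=[C:9](C(=O)C(F)(F)F)[CH2:3][C:1](=O)[O:2]1>>C/[CH:5]=[CH:8]/[C:9](C(=O)C(F)(F)F)=[CH2:3].O=[C:1]=[O:2]`. As drawn, from left to right, this step is a retro-hetero-Diels-Alder loss of carbon dioxide from a 3,6-dihydro-2-pyranone to a diene.

The reactant is a cyclic ester, a six-membered ring of five carbons and one oxygen. Going round it, C1 is the ester carbon, with its carbonyl oxygen outside the ring and O2 as the ring oxygen. O2 is bonded to C5, a stereocentre that bears the methyl group and one hydrogen. C5 is bonded to C8, an alkene carbon with one hydrogen. C8 is doubly bonded to C9, and C9 carries the ketone carbonyl, whose other side is the trifluoromethyl group. C9 is bonded to C3, a methylene carbon, and C3 closes the ring at C1. So the ketone is attached directly to the ring alkene, and the ring methylene stands between that alkene and the ester carbon.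

Two ring bonds break: C3-C1 and C5-O2. These are the two bonds that tie C1 and O2 to the four carbons C3, C9, C8 and C5. The piece with C1 and O2 leaves as carbon dioxide: O2-C1 rises to a double bond, and C1 now bears two doubly bonded oxygens. The four carbons make up the open-chain diene. C3-C9 rises to a double bond, C8-C5 rises to a double bond, and C9-C8 drops to a single bond. C3 is now a terminal methylene, and C5 has lost its oxygen and keeps its methyl group.

Gas phase, electronic energies, barriers from the reactant at its lowest located minimum; the geometries come from B3LYP-D3(BJ)/def2-SVP. At M06-2X/def2-TZVP this step's barrier is 48.4 kcal/mol, at ωB97M-V/def2-TZVP 47.1 kcal/mol: a move by -1.3 kcal/mol. Eight of ten of the 476 steps of its class computed alike show a move between -1.8 kcal/mol and -0.9 kcal/mol, with a median of -1.4 kcal/mol: this step lies inside that span. What to allow for on a next step of this class computed alike: 0.5 kcal/mol around the barrier at M06-2X/def2-TZVP with the class's median added, as in eight of ten or more of these steps. For this step too the sum came within the allowance: 47.0 kcal/mol, 0.1 kcal/mol from its barrier at ωB97M-V/def2-TZVP.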